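`C1CC1[C:3]#[N+:5][O-:6].CS[CH:9]=[CH2:8]`

C3-C9 and O6-C8 are the two bonds to make in `C1CC1[C:3]#[N+:5][O-:6].CS[CH:9]=[CH2:8]>>CS[C@H:9]1[C:3](C2CC2)=[N:5][O:6][CH2:8]1`, and no bond has to break outright. C3-N5 is drawn triple in the nitrile oxide and double in the product. C9-C8 drops to a single bond.

Which atoms does each partner bring? The nitrile oxide brings a chain of three, C3, N5 and O6, drawn with a formal positive charge on N5 and a formal negative charge on O6. C3 carries the cyclopropyl group, whose three-membered ring stays intact as drawn. The alkene brings two atoms: C9, which carries the methylthio group, and C8, the methylene end. Three atoms and two atoms make five.

Which end meets which? C3 joins C9, the carbon bearing sulfur, and O6 joins C8, the methylene end. C3 then has three neighbours: N5, the cyclopropyl group and C9. O6 has two, N5 and C8.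

What does the drawn product look like? It is an isoxazoline, a five-membered ring that runs O6, N5, C3, C9, C8 and back to O6. The formal charges of the nitrile oxide are gone from it. The ring keeps one double bond, C3 to N5, and the sulfur-bearing carbon stands right beside C3. C9 now holds four different neighbours, hydrogen, sulfur, C3 and C8, and the product is drawn with one configuration at that centre.

What lies between the two ends of the step? At the transition state the reacting atoms form a ring of five atoms. How high is the barrier to reach it?

No structure was relaxed in a solvent: each number there rests on single points at the gas-phase geometries and is set against the gas phase; energies are electronic, at B3LYP-D3(BJ)/def2-SVP, the barrier counted from the complex of the two partners; 0.5 kcal/mol or less counts as about the same. For this cycloaddition the calculation finds a barrier of 18.8 kcal/mol in the gas phase.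

For acetonitrile, the conductor-like model raises the barrier by 0.2 kcal/mol; SMD raises it by 0.1 kcal/mol: both count as about the same as in the gas phase. For toluene, the conductor-like model raises the barrier by 0.1 kcal/mol; SMD raises it by 0.2 kcal/mol: both count as about the same as in the gas phase. Between the two solvents in the conductor-like model the barrier differs by 0.1 kcal/mol, which counts as about the same.

By charge is meant the IAO charge. The labelled atoms are C3, N5 and O6 of the nitrile oxide and C9 and C8 of the alkene, and at them C3-C9 and O6-C8 form, C3-N5 goes from a drawn triple bond to a drawn double bond, and C9-C8 drops to a single bond. The labelled atoms bear 0.20 e less charge, whatever its sign, at the transition state than at the reactant end of the path. In every 100 steps computed alike whose labelled atoms bear over 0.10 e less charge, signs aside, at the transition state, acetonitrile in the conductor-like model lowers the barrier in 31, raises it in 33 and leaves it about the same in 36: this step belongs to the 36 with about the same barrier; in SMD acetonitrile leaves this step's barrier about the same.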